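`C=C(C)[C-:2](C)[NH+:9]=[CH2:5].[CH4:4]`

C2 carries a methyl group and an isopropenyl group, and its neighbour N9 carries one hydrogen and a double bond to a methylene end, C5, in the reaction `C=C(C)[C-:2](C)[NH+:9]=[CH2:5].[CH4:4]>>C=C(C)[CH:2](C)[NH:9][CH2:5][CH3:4]`. The class of this step gathers steps that start from two molecules, drawn from a public data set and recomputed alike, in each of which, as here, a carbon-carbon bond forms, a carbon-hydrogen bond forms, a carbon-hydrogen bond breaks and a carbon-nitrogen double bond becomes a single bond. Of a structure only the changing bonds, and which of them have an atom in common, decide on membership; 9 non-hydrogen atoms is the largest member's size. The formal negative charge stands on C2 and the formal positive charge on N9, which leaves this open-chain molecule neutral overall. The isopropenyl group puts a carbon-carbon double bond right next to C2. The partner is methane, with C4 as its carbon and H4 as the one of its four hydrogens that moves. Methane brings only hydrogens to the reacting carbon. C4-H4 breaks, and H4 goes to C2, where C2-H4 forms. C4 goes to the methylene end, where C5-C4 forms, and C5-N9 drops to a single bond. At the saddle point the reacting atoms C2, N9, C5, C4 and H4 form a ring of five atoms. The product is an open-chain amine: C2 now bears the former H4 in place of its negative charge, C5 and C4 make up a new ethyl group on N9, and N9 is a neutral amine nitrogen. Electronic energies in the gas phase, barriers from the separated molecules; both levels on geometries from B3LYP-D3(BJ)/def2-SVP. This step's barrier is 49.0 kcal/mol at B3LYP/def2-SVP and 44.2 kcal/mol at B3LYP-D3(BJ)/def2-SVP: it moves by -4.8 kcal/mol. The 54 steps of its class computed alike show -5.5 kcal/mol in the median for that change, eight of ten between -7.0 kcal/mol and -4.3 kcal/mol: this step lies inside that span. What carries over to a next step computed alike is the barrier at B3LYP/def2-SVP plus the class's median, with an allowance of 1.5 kcal/mol, as an estimate of the barrier at B3LYP-D3(BJ)/def2-SVP: in the class itself that held for eight of ten or more of the steps. With nothing added this step's barriers at B3LYP/def2-SVP and at B3LYP-D3(BJ)/def2-SVP lie 4.8 kcal/mol apart; adding the median gives 43.5 kcal/mol and leaves 0.7 kcal/mol: within the allowance. This step is itself among the 54 steps counted.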